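Draw the two partners and see what hangs on each reacting atom. In `C=C/[CH:8]=[N+:1](/C)[CH2-:4]`, C8 carries a vinyl group and one hydrogen and is double-bonded to N1. N1 carries a methyl group and the formal plus charge, and C4 is a methylene end with the formal minus charge. In `C/[CH:6]=[CH:7]\C(F)(F)F`, the double bond runs between C6 and C7; C6 carries a methyl group and C7 carries a trifluoromethyl group, and each of the two also has one hydrogen. The product as drawn is `C=C[C@H:8]1[N:1](C)[CH2:4][C@H:7](C(F)(F)F)[C@@H:6]1C`, a five-membered ring made of N1, C4, C7, C6 and C8, with the four groups still in place: vinyl on C8, methyl on N1, trifluoromethyl on C7 and methyl on C6.

The step drawn here, read from left to right, is a 1,3-dipolar cycloaddition of an azomethine ylide to an alkene. Two bonds form: C8-C6, which joins the carbon with the vinyl group to the carbon with the methyl group, and C4-C7, which joins the methylene end to the carbon with the trifluoromethyl group. C8-N1 drops to a single bond, and C6-C7 drops to a single bond. The shape of the transition state is endo, with the methyl group on C6 as the reference group, and the reacting atoms form a ring of five atoms there.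

What I want from the calculation is how high the climb is, where its top lies and how far the new bonds have come at that top. What follows is electronic energy at B3LYP-D3(BJ)/def2-SVP in the gas phase, with each barrier counted from the complex of the two partners, wherever nothing else is named. Bond orders are Wiberg bond orders in the IAO basis and charges are IAO charges. In the calculation, the two bonds to watch are C8-C6 and C4-C7. For this pair, the point at 25% of the stretch of the path in which the bonds change has an electronic energy at B3LYP-D3(BJ)/def2-SVP in the gas phase of 3.5 kcal/mol above the complex of the two partners, with 2.54 Å for C8-C6 (bond order 0.20), 2.46 Å for C4-C7 (0.20).

Where does the transition state lie? The transition state comes at 32% of the stretch of the path in which the bonds change. How high is it? The step has a barrier that comes to 3.7 kcal/mol above the complex of the two partners, in electronic energy at B3LYP-D3(BJ)/def2-SVP in the gas phase. Beside it stands a barrier that comes to 4.7 kcal/mol above the complex of the two partners, in electronic energy at ωB97M-V/def2-TZVP//B3LYP-D3(BJ)/def2-SVP in the gas phase. How far have the two new bonds come at that top? At the transition state the two forming bonds stand, on average, at 24% of their change in bond order; under 40% counts as early and over 60% as late, so it is early; the per cent of the stretch measures something else, the place on the way. The path runs in one stage.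

Now look at C8-C6 and C4-C7 once more, with the five-membered ring in mind. For this pair, the point at 76% of the stretch of the path in which the bonds change has an electronic energy at B3LYP-D3(BJ)/def2-SVP in the gas phase of 19.3 kcal/mol below the complex of the two partners, with 1.94 Å for C8-C6 (bond order 0.76), 1.85 Å for C4-C7 (0.80). From the point at 76% of that stretch the energy has 35.5 kcal/mol yet to fall to the minimum at the product end of the path. The step has a -54.8 kcal/mol reaction energy between the minima at the two ends of the path, in electronic energy at B3LYP-D3(BJ)/def2-SVP in the gas phase. On the same geometries the more reliable ωB97M-V/def2-TZVP gives this step a reaction energy of -64.8 kcal/mol.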